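Take the bonds that have to be made and broken, label by label, in this reaction: `C1CC1[NH2+:4][BH3-:1].CC/[CH:6]=[N:3]/C>>C1CC1[NH:4][BH2:1].CC[CH2:6][NH:3]C`. The step drawn here, read from left to right, is a transfer of two hydrogens from an amine borane to an imine. What do you have to make? Two bonds to hydrogen: H4-N3 forms and H1-C6 forms. What do you have to break? Two bonds to hydrogen again: H4-N4 breaks and B1-H1 breaks. And the imine's double bond? C6-N3 drops to a single bond.

Now look at what you start from. The amine borane is `[BH3-:1][NH2+:4]C1CC1`. Its N4 is bonded to B1 and carries a formal positive charge, a three-membered carbon ring, H4 and one further hydrogen. Its B1 carries a formal negative charge, H1 and two further hydrogens. The imine is `CC/[CH:6]=[N:3]/C`, where C6 bears an ethyl group and one hydrogen, and N3 bears a methyl group.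

What do you end with? In the amine `CC[CH2:6][NH:3]C`, C6 now bears the former H1 and N3 bears the former H4. In `[BH2:1][NH:4]C1CC1`, B1 bears two hydrogens, N4 bears one, and neither atom carries a formal charge.

In the steps of this class two molecules meet at the saddle point; either barrier is a height above the separated molecules; energies, harmonic frequencies and geometries are from B3LYP-D3(BJ)/def2-SVP, gas phase. At absolute zero the vibrations still hold energy, the zero-point energy; its change up to the saddle point corrects the electronic barrier. The electronic barrier of this step, 7.4 kcal/mol, becomes 5.1 kcal/mol with zero-point energy: the correction amounts to -2.3 kcal/mol. Four in five of 113 counted steps of the class show a correction from -1.9 kcal/mol to -0.8 kcal/mol, median -1.4 kcal/mol; this step's correction lies under that range. The rule to carry over: electronic barrier less 1.4 kcal/mol gives the barrier with zero-point energy, within 0.6 kcal/mol for at least four in five counted steps. What the median correction gives here, 6.0 kcal/mol, misses the computed 5.1 kcal/mol by 0.9 kcal/mol: outside the margin. B3LYP-D3(BJ)/def2-SVP puts this step's electronic barrier too low: on the same geometries ωB97M-V/def2-TZVP gives 14.4 kcal/mol.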